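On seeing `c1(-c2c(c[n:9]nc2C)C)c(cc(cc1)Oc1c2ccoc2ccn1)C.C=C[CH2:7][Br:8]>>[CH2:7]([n+:9]1cc(c(c(C)n1)-c1ccc(cc1C)Oc1c2ccoc2ccn1)C)C=C.[Br-:8]`, the forecaster reasoned that two neutral molecules would turn into an ion pair. The drawing shows a halide displacement at carbon by the ring nitrogen of a pyridine-type heteroarene.

Which atoms are involved? N9 is a ring nitrogen of a six-membered ring, bonded to a second ring nitrogen and to a ring carbon that bears a hydrogen. C7 is the methylene carbon of the allyl bromide, bonded to Br8 and to the vinyl group. In the product N9 carries C7 and a formal positive charge, and Br8 is bromide. N9-C7 forms and C7-Br8 breaks.

How high should the barrier be? The forecaster pictured N9 attacking C7 from the back and bromide leaving C7. The forecaster reasoned that the neighbouring nitrogen would lower the basicity of N9 a little, and it argued that repulsion between the lone pairs would partly compensate. The large ring framework should help to carry the growing positive charge. The vinyl group beside C7 should lower the barrier through overlap of its pi system with the two changing bonds. The forecaster argued that joining two molecules into one would cost free energy on top of the electronic barrier.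

How long should the two changing bonds be at the saddle point? The forecaster expected a late transition state. The carbon-bromine bond would have to stretch a long way before the separating charges gained enough attraction. The forming bond should remain clearly longer than in the product. The vinyl group should keep the transition state looser than at a methyl carbon.

What does the calculation give for the height? Behind the geometries and energies stands a neural network potential, OrbMol v2. Throughout, gas-phase free energy (Grimme's treatment of low modes, 1 atm and 298 K) is meant, measured from the separate molecules, save where noted. The reactants face a 36.9 kcal/mol barrier. The blind guess of 30.0 kcal/mol for the barrier turned out 6.9 kcal/mol too low. The path was followed from one starting conformer.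

How much of each bond is present at the saddle point? Charges and Wiberg bond orders are from GFN2-xTB. The optimised structure shows an N9-C7 bond order of 0.40 at the transition state and a C7-Br8 bond order of 0.39.

How far apart are N9 and C7? The calculation yields N9-C7 of length 1.48 Å at the product end of the path, against N9-C7 measuring 1.91 Å at the saddle point. The forecast of 2.05 Å for N9-C7 was 0.14 Å too long.

And the bond to bromine? The computed structures show C7-Br8 at 1.96 Å at the start of the path and C7-Br8 measuring 2.59 Å at the saddle point. The forecast of 2.45 Å for C7-Br8 came out 0.14 Å too short. The potential was fitted to ωB97M-V in def2-TZVPD.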